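The bonds to be made in `C/[N+:1]([O-:3])=[CH:9]/c1ccc(Cl)cc1.C[C:7]#[C:6]C(F)F>>C[N:1]1[O:3][C:7](C)=[C:6](C(F)F)[C@H:9]1c1ccc(Cl)cc1` are C9-C6 and O3-C7. As drawn, from left to right, this step is a 1,3-dipolar cycloaddition of a nitrone to an alkyne. No bond is drawn as breaking. C9-N1 is drawn double in the nitrone and single in the product, and C6-C7 is drawn triple in the alkyne and double in the product. C9 is bonded to N1 in both structures, and N1 is bonded to O3 in both.

In the nitrone, N1 carries a methyl group and C9 carries a hydrogen and a chlorophenyl group. In the alkyne, C7 carries a methyl group and C6 carries a difluoromethyl group. Each new bond joins one end of the chain of O3, N1 and C9 to one alkyne carbon: C9 goes to C6, the carbon with the difluoromethyl group, and O3 goes to C7, the carbon with the methyl group. The product holds a five-membered ring. Its atoms, going round, are N1, O3, C7, C6 and C9. The nitrone supplies N1, O3 and C9, and the alkyne supplies C6 and C7. C9-C6 and O3-C7 both belong to this ring. The substituents stay on the atoms that carry them.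

The structures leave open the energies and the place of the transition state, and these have to come from a calculation. The level is B3LYP-D3(BJ)/def2-SVP in the gas phase, the energies are given in electronic energy and a barrier is counted from the complex of the two partners, unless something else is named. The bond orders are of Wiberg's kind, in the IAO basis and the charges are IAO charges. The distances to watch are C9-C6 and O3-C7. 27% into the stretch of the path in which the bonds change, the electronic energy at B3LYP-D3(BJ)/def2-SVP in the gas phase stands at 15.2 kcal/mol above the complex of the two partners; C9-C6 is 2.41 Å long (bond order 0.14), O3-C7 is 2.25 Å long (0.17). Where does the transition state lie? 44% of the stretch of the path in which the bonds change lies before the transition state. How far have the two forming bonds come at that point? At the transition state the two forming bonds stand, on average, at 32% of their change in bond order; under 40% counts as early and over 60% as late, so it is early; the per cent of the stretch measures something else, the place on the way. How high is the barrier? The step has a barrier of 17.8 kcal/mol in electronic energy above the complex of the two partners at B3LYP-D3(BJ)/def2-SVP in the gas phase. A second figure for the same step is a barrier of 19.3 kcal/mol in electronic energy above the complex of the two partners at ωB97M-V/def2-TZVP//B3LYP-D3(BJ)/def2-SVP in the gas phase. Along the path the bonds change in one stage.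

On the far side of the transition state, the atoms to look at are still C9, C6, O3 and C7. 49% into the stretch of the path in which the bonds change, the electronic energy at B3LYP-D3(BJ)/def2-SVP in the gas phase stands at 17.3 kcal/mol above the complex of the two partners; C9-C6 is 2.14 Å long (bond order 0.39), O3-C7 is 1.99 Å long (0.42). At 49% of that stretch the path is not yet at its end: the energy there lies 54.9 kcal/mol above the minimum at the product end of the path. In the calculation the step has a reaction energy of -37.6 kcal/mol in electronic energy between the minima at the two ends of the path at B3LYP-D3(BJ)/def2-SVP in the gas phase.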